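The question is how the four paths compare by which `CC(=O)[N-:7][N+:4](C)=[CH2:1]` can add across one terminal double bond of `C=CC[CH:6]=[CH2:2]`. In the first molecule N7 bears the acetyl group and the formal negative charge. Its neighbour N4 bears a methyl group and the formal positive charge, and N4 is double-bonded to C1, a methylene end. In the second molecule C2 is the methylene end of the reacting double bond, and C6 bears the allyl group, whose own double bond stays unchanged in every product. C1 and N7 are the two ends that take up the double bond, and C2 and C6 can meet them in either sense.

In one sense C1-C6 and N7-C2 form, and the product is `C=CC[C@H:6]1[CH2:1][N:4](C)[N:7](C(C)=O)[CH2:2]1`, with the substituted carbon at carbon. In the other sense C1-C2 and N7-C6 form, and the product is `C=CC[C@@H:6]1[CH2:2][CH2:1][N:4](C)[N:7]1C(C)=O`, with the substituted carbon at nitrogen. In both, C1-N4 drops to a single bond and C2-C6 drops to a single bond. Either product holds a five-membered ring. Each sense can pass through an exo or an endo transition state, and these give the four paths: the exo substituted carbon at carbon path, the exo substituted carbon at nitrogen path, the endo substituted carbon at carbon path and the endo substituted carbon at nitrogen path.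

From the structures alone, the forecaster reasoned that C1 would be the electrophilic end of the dipole and N7 the nucleophilic end. It expected that C2 would be the more nucleophilic carbon of the alkene and that C6 would be the more substituted one, better able to carry partial positive character. The forecaster argued that C2 should therefore join C1 and C6 should join N7. It expected that both paths with the substituted carbon at nitrogen would lie below both paths with the substituted carbon at carbon. The forecaster thought that an endo arrangement would press the allyl chain against the acetyl and methyl groups. It also expected that a simple allyl chain would offer no compensation, and that exo would lie below endo in each sense.

Energies are given in electronic energy at ωB97M-V/def2-TZVP//B3LYP-D3(BJ)/def2-SVP in the gas phase, unless something else is named, and a barrier is counted from the separated molecules. For the four barriers, the blind forecast that the barriers would rise in the order the exo substituted carbon at nitrogen path, the endo substituted carbon at nitrogen path, the exo substituted carbon at carbon path and the endo substituted carbon at carbon path holds as far as the calculation tells them apart: in rising order of the barrier in electronic energy above the separated molecules at ωB97M-V/def2-TZVP//B3LYP-D3(BJ)/def2-SVP in the gas phase: the endo substituted carbon at nitrogen path, 10.3 kcal/mol, and the exo substituted carbon at nitrogen path, 11.1 kcal/mol, about the same; the exo substituted carbon at carbon path, 13.0 kcal/mol, and the endo substituted carbon at carbon path, 13.7 kcal/mol, about the same.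

Taking the two paths with the substituted carbon at nitrogen, the barrier in electronic energy above the separated molecules at ωB97M-V/def2-TZVP//B3LYP-D3(BJ)/def2-SVP in the gas phase of the endo substituted carbon at nitrogen path and that of the exo substituted carbon at nitrogen path lie 0.8 kcal/mol apart, which counts as about the same. The endo substituted carbon at nitrogen path and the exo substituted carbon at nitrogen path lie too close to name a winner. Across the two senses, the barrier in electronic energy above the separated molecules at ωB97M-V/def2-TZVP//B3LYP-D3(BJ)/def2-SVP in the gas phase of the exo substituted carbon at carbon path lies 2.7 kcal/mol above that of the endo substituted carbon at nitrogen path. For the endo pair across the same fork, the barrier in electronic energy above the separated molecules at ωB97M-V/def2-TZVP//B3LYP-D3(BJ)/def2-SVP in the gas phase of the endo substituted carbon at carbon path lies 3.4 kcal/mol above that of the endo substituted carbon at nitrogen path.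

Next come the transition states themselves, where the charges are IAO charges and the bond orders are of Wiberg's kind, in the IAO basis, at B3LYP-D3(BJ)/def2-SVP. The transition state is early in all four paths. For the new bonds, C1-C6 has made 33% of its change in bond order at the transition state of the exo substituted carbon at carbon path, and N7-C2 has made 28% of its change in bond order. Turning to the endo form, C1-C6 has made 34% of its change in bond order at the transition state of the endo substituted carbon at carbon path, and N7-C2 has made 28% of its change in bond order. In the other sense, C1-C2 has made 35% of its change in bond order at the transition state of the exo substituted carbon at nitrogen path, and N7-C6 has made 25% of its change in bond order. For its endo form, C1-C2 has made 41% of its change in bond order at the transition state of the endo substituted carbon at nitrogen path, and N7-C6 has made 24% of its change in bond order. At the transition state of the endo substituted carbon at nitrogen path, N7-C6 is less advanced than C1-C2.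

The alkene carbons carry -0.32 e on C2 at the transition state of the exo substituted carbon at nitrogen path and -0.07 e on C6. The same atoms carry -0.24 e on C2 at the transition state of the exo substituted carbon at carbon path and -0.17 e on C6. For N7, in rising order of the charge on N7 at the transition state: the endo substituted carbon at nitrogen path, -0.34 e, and the exo substituted carbon at nitrogen path, -0.34 e, about the same; the endo substituted carbon at carbon path, -0.31 e, and the exo substituted carbon at carbon path, -0.31 e, about the same.

Does the charge on N7 at the transition state go along with the barrier?

Among the four paths, in every pair that differs in both, the lower barrier in electronic energy above the separated molecules at ωB97M-V/def2-TZVP//B3LYP-D3(BJ)/def2-SVP in the gas phase goes with the more negative charge on N7 at the transition state.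

Next come the relaxed products: in rising order of the reaction energy in electronic energy between the separate, relaxed molecules of the two sides at ωB97M-V/def2-TZVP//B3LYP-D3(BJ)/def2-SVP in the gas phase: the endo substituted carbon at nitrogen path, -51.4 kcal/mol, and the exo substituted carbon at nitrogen path, -51.4 kcal/mol, about the same; the endo substituted carbon at carbon path, -49.8 kcal/mol, and the exo substituted carbon at carbon path, -49.8 kcal/mol, about the same.

Does the reaction energy go along with the barrier?

Among the four paths, in every pair that differs in both, the lower barrier in electronic energy above the separated molecules at ωB97M-V/def2-TZVP//B3LYP-D3(BJ)/def2-SVP in the gas phase goes with the lower reaction energy between the separate, relaxed molecules of the two sides.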